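Look at `O=[N+]([O-])c1cccc(/[C:7]([CH:3]=[CH2:4])=[CH:9]/[CH:6]=[C:2]=O)c1>>O=[N+]([O-])c1cccc([C:7]2=[CH:3][CH2:4][C:2](=O)[CH:6]=[CH:9]2)c1` and name the bonds: C2-C4 has to be made, and nothing has to be broken outright. What, then, becomes of the rest of the chain? C3-C4 drops to a single bond, and C7-C3 rises to a double bond. C9-C7 drops to a single bond, and C6-C9 rises to a double bond. C2-C6 drops to a single bond as well, and C2, the carbon that carries the oxygen, ends up as the ring ketone carbon. Now walk round the product: C2, C4, C3, C7, C9, C6 and back to C2, which gives you a ring of six. The aryl ring with its nitro group stands on C7 on both sides of the arrow.

As drawn, from left to right, this step is a six-electron ring closure of a dienylketene to a cyclohexa-2,4-dienone.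

The saddle point and the minima on both sides were optimised at B3LYP-D3(BJ)/def2-SVP, and every other level you meet here is a single point on those geometries. Two questions are open for you. How high is the barrier to this closure, and how far does that number differ from level to level?

One convention comes ahead of any number: unless something else is named, an energy here is an electronic energy at B3LYP-D3(BJ)/def2-SVP in the gas phase, and a barrier is counted from the minimum at the reactant end of the path. The closure needs a 7.0 kcal/mol barrier in electronic energy above the minimum at the reactant end of the path at B3LYP-D3(BJ)/def2-SVP in the gas phase. What do the single points make of the same saddle point? One of them gives a 10.9 kcal/mol barrier in electronic energy above the minimum at the reactant end of the path at ωB97M-V/def2-TZVP//B3LYP-D3(BJ)/def2-SVP in the gas phase. The other gives a 10.9 kcal/mol barrier in electronic energy above the minimum at the reactant end of the path at ωB97X-D/def2-TZVP//B3LYP-D3(BJ)/def2-SVP in the gas phase.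

Now look at the far end of the path. What separates the two minima? On the optimised structures the step has a -27.5 kcal/mol reaction energy in electronic energy between the minima at the two ends of the path at B3LYP-D3(BJ)/def2-SVP in the gas phase. The first single point gives a -28.2 kcal/mol reaction energy in electronic energy between the minima at the two ends of the path at ωB97M-V/def2-TZVP//B3LYP-D3(BJ)/def2-SVP in the gas phase. The second gives a -28.2 kcal/mol reaction energy in electronic energy between the minima at the two ends of the path at ωB97X-D/def2-TZVP//B3LYP-D3(BJ)/def2-SVP in the gas phase.

Back to the barrier, then, and set each single point beside the level of the geometry. In electronic energy in the gas phase, the change from B3LYP-D3(BJ)/def2-SVP to ωB97M-V/def2-TZVP//B3LYP-D3(BJ)/def2-SVP raises the barrier, counted from the minimum at the reactant end of the path, by 3.9 kcal/mol. For the remaining level, in electronic energy in the gas phase, the change from B3LYP-D3(BJ)/def2-SVP to ωB97X-D/def2-TZVP//B3LYP-D3(BJ)/def2-SVP raises the barrier, counted from the minimum at the reactant end of the path, by 4.0 kcal/mol.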